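The problem as it is set: the reaction `O=[CH:4][C:6]1([CH3:5])CC1>>C1C[C:6]1=[CH2:5].O=[CH2:4]` turns the aldehyde `CC1(C=O)CC1` into `C=C1CC1` and `C=O`. How high is the barrier, and what is the reaction energy? The answer is wanted in the following convention. The data set of Grambow, Pattanaik and Green reports no path followed down from this saddle point; it checked that the motion of the imaginary mode fits the bonds that change. The saddle point and the energies at ωB97X-D3/def2-TZVP are the set's: enthalpies in the gas phase, each side as the set optimised it, the molecules of a side together as one complex. Ours, at B3LYP-D3(BJ)/def2-SVP on the set's geometries, are the bond orders (Wiberg, IAO basis), the IAO charges and any energy named at that level.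

What has to be known before any energy? The bonds. H5 sits on the methyl carbon C5 in the reactant and on the aldehyde carbon C4 in the product. C5-H5 breaks, C4-H5 forms, C6-C4 breaks, and C5-C6 rises to a double bond. The reacting atoms H5, C4, C5 and C6 make a ring of four atoms at the transition state.

What would one say from the structures alone? The forecaster reasoned that a hydrogen shared between two carbons in so small a ring would overlap poorly. It reasoned that the carbon-carbon single bond to be cut is strong, while the new pi bond would be only partly developed at the saddle point. The forecaster expected a high barrier, and it thought the exocyclic double bond on the three-membered ring would raise the cost further. The hydrogen should sit roughly between its two carbons, with C5-H5 clearly stretched. The forecaster pictured C6-C4 as close to cleavage.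

Where does the hydrogen sit? The reactant has C5-H5 measuring 1.09 Å in the reactant, and the saddle point shows C4-H5 at 1.21 Å and C5-H5 at 1.66 Å and C6-C4 at 1.73 Å at the transition state. On the bond that gives up the hydrogen: the forecast of 1.40 Å for C5-H5 is 0.26 Å shorter than the calculated value. And the carbon-carbon bond? The optimised reactant has C6-C4 measuring 1.48 Å in the reactant. The blind forecast of 2.15 Å for C6-C4 at the transition state is 0.42 Å longer than the calculated value.

How far has each bond come, counted in bond order? C5-H5 stands at 80% of its change in bond order, and C6-C4 stands at 42% of its change in bond order. For the new bond to hydrogen, C4-H5 stands at 71% of its change in bond order.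

How high, then? The calculation finds a barrier above the reactant that comes to 89.5 kcal/mol. As to that height, the blind forecast of 78.0 kcal/mol for the barrier lies 11.5 kcal/mol under the calculated value. The two sides differ by a reaction energy of 43.0 kcal/mol. The way back meets a reverse barrier of 46.5 kcal/mol above the products' complex.

The answer: a barrier of 89.5 kcal/mol above the reactant at ωB97X-D3/def2-TZVP; a reaction energy of 43.0 kcal/mol at ωB97X-D3/def2-TZVP.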